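`CCC[CH2:9][OH:6].Fc1cc(F)cc([N:4]=[CH2:8])c1>>CCC[CH:9]=[O:6].Fc1cc(F)cc([NH:4][CH3:8])c1`

`CCC[CH2:9][OH:6].Clc1ccc([N:4]=[CH2:8])cc1>>CCC[CH:9]=[O:6].Clc1ccc([NH:4][CH3:8])cc1`

Each of the two reactions drawn here, read from left to right, is an uncatalysed transfer of two hydrogens from an alcohol to an imine.

The single change between the two structures is the aryl group on N4. The 3,5-difluorophenyl member carries a six-membered ring with a fluorine on each of the two carbons meta to the ring carbon bound to N4, and the 4-chlorophenyl member carries a six-membered ring with one chlorine para to that ring carbon. All else in the drawings is shared. The alcohol in both members is butanol, an unbranched carbon chain that ends in C9, which bears the hydroxyl oxygen O6 and, among its hydrogens, H9; H6 is the hydroxyl hydrogen on O6. In the imine, N4 is double-bonded to C8, a methylene end with two hydrogens of its own.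

Two bonds form and two break in both members. O6-H6 breaks and H6-N4 forms. H9-C9 breaks and H9-C8 forms. C9-O6 rises to a double bond, and C8-N4 drops to a single bond. The varied group stands directly on N4, an atom that gains a bond, while its halogens are further off on the ring, and no bond of that ring changes. The products are butanal, in which C9 and O6 make up the carbonyl group, and, in each member, a secondary amine whose N4 bears the former H6, the aryl group and a methyl group built from C8 and the former H9.

Both members' barriers are counted from the separated molecules; at 1.0 kcal/mol or less a gap counts as too close to call; each structure is the one optimised at B3LYP-D3(BJ)/def2-SVP, whatever the level of its energy; the barriers are given in electronic energy, in the gas phase.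

The 3,5-difluorophenyl member's barrier stands at 24.8 kcal/mol and the 4-chlorophenyl member's at 27.2 kcal/mol at M06-2X/def2-TZVP: the two lie 2.4 kcal/mol apart, and the 3,5-difluorophenyl member has the lower barrier.

At ωB97M-V/def2-TZVP the calculation gives 25.2 kcal/mol for the 3,5-difluorophenyl member and 27.1 kcal/mol for the 4-chlorophenyl member; between the two lies a gap of 1.9 kcal/mol, the 3,5-difluorophenyl member being the lower.

Between M06-2X/def2-TZVP and ωB97M-V/def2-TZVP the two barriers move by +0.4 kcal/mol (the 3,5-difluorophenyl member) and -0.1 kcal/mol (the 4-chlorophenyl member); taken as the 4-chlorophenyl member's barrier less the 3,5-difluorophenyl member's, the gap is +2.4 kcal/mol at M06-2X/def2-TZVP and +1.9 kcal/mol at ωB97M-V/def2-TZVP, a move of 0.5 kcal/mol.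

Among 192 counted pairs that 189 reactions of the class form, barriers move by 0.3 kcal/mol in the median, gaps by 0.2 kcal/mol, each taken without its sign; in eight of ten pairs the gap moves by 0.4 kcal/mol at most; taken over the 100 pairs whose gap is called at M06-2X/def2-TZVP: the same order at ωB97M-V/def2-TZVP in 92, the other order in none, too close to call in 8; this pair is among those counted.

Should a further pair of this class come up, the gap at M06-2X/def2-TZVP carries over to ωB97M-V/def2-TZVP as it is, within 0.4 kcal/mol in eight cases of ten; against a gap's 0.2 kcal/mol, a barrier's own median move is 0.3 kcal/mol: more, but not twice as much; how true either level is lies outside these numbers.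

For this pair the gap's move is 0.5 kcal/mol: beyond the 0.4 kcal/mol that covers eight cases of ten; the pair's order holds: the 3,5-difluorophenyl member has the lower barrier at M06-2X/def2-TZVP and at ωB97M-V/def2-TZVP.

How often such an estimate holds was counted on some computed cases of the class; for further cases it may hold less often.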